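A: The step as drawn is `COC(=O)O[C:3]1=[CH:5][C@H:9](C)[N:2]=[N:6][CH2:4]1>>COC(=O)O[C:3](/[CH:5]=[CH:9]/C)=[CH2:4].[N:2]#[N:6]`. Start on the left and read round the ring: C3, C5, C9, N2, N6, C4. C3 carries the oxygen of the carbonate group and is doubly bonded to C5, which bears one hydrogen. C9 carries a methyl group and one hydrogen and is bonded to N2. C4 is a methylene, with N6 on one side and C3 on the other. N2 and N6 are joined by a double bond.

B: So C9 and C4 are the two ring carbons that hold nitrogen. What changes on the right?

A: C9-N2 breaks and C4-N6 breaks, and N2 and N6 leave as `N#N`. C3-C4 rises to a double bond, C9-C5 rises to a double bond, and C5-C3 drops to a single bond. That leaves `[CH2:4]=[C:3](/[CH:5]=[CH:9]/C)OC(=O)OC`, with the carbonate oxygen on C3 and the methyl group on C9.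

A: As drawn, from left to right, this step is a retro-Diels-Alder loss of dinitrogen from a 3,6-dihydropyridazine to a diene.

B: Then the open questions. How high is the barrier of this step? From which point does the count start? How far does the number move when the level of theory changes and the geometries stay? And where does the step end?

A: For the energies, the level is ωB97M-V/def2-TZVP//B3LYP-D3(BJ)/def2-SVP in the gas phase and the energies are given in electronic energy, unless something else is named; a barrier is counted from the reactant at its lowest located minimum. Between the reactant and the saddle point, the calculation gives a 12.3 kcal/mol barrier in electronic energy above the reactant at its lowest located minimum at ωB97M-V/def2-TZVP//B3LYP-D3(BJ)/def2-SVP in the gas phase.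

B: One molecule stands on the left, so there is one reactant to start from. Does the path itself offer another start?

A: It does: the path has a minimum at its reactant end, and that minimum is a starting point of its own. For that start there is a 12.3 kcal/mol barrier in electronic energy above the minimum at the reactant end of the path at ωB97M-V/def2-TZVP//B3LYP-D3(BJ)/def2-SVP in the gas phase.

B: Now hold the structures fixed and change the level of theory. What does each level give?

A: Keeping the structures of the saddle point and of the minima on both sides as B3LYP-D3(BJ)/def2-SVP gave them, the barrier in electronic energy above the reactant at its lowest located minimum in the gas phase is 9.1 kcal/mol at B3LYP-D3(BJ)/def2-SVP, 12.8 kcal/mol at PBE0-D3(BJ)/def2-SVP, 11.3 kcal/mol at PBE0-D3(BJ)/def2-TZVP and 12.3 kcal/mol at ωB97M-V/def2-TZVP.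

B: How large is the shift against the level that produced the geometries, with the basis set kept?

A: Set against B3LYP-D3(BJ)/def2-SVP, PBE0-D3(BJ)/def2-SVP//B3LYP-D3(BJ)/def2-SVP raises the barrier, counted from the reactant at its lowest located minimum, by 3.7 kcal/mol, both in electronic energy in the gas phase.

B: And with the basis set changed as well?

A: Set against B3LYP-D3(BJ)/def2-SVP, PBE0-D3(BJ)/def2-TZVP//B3LYP-D3(BJ)/def2-SVP raises the barrier, counted from the reactant at its lowest located minimum, by 2.2 kcal/mol, both in electronic energy in the gas phase.

B: Where does the step lead, then?

A: To the diene and dinitrogen. The path ends with a reaction energy in electronic energy between the minima at the two ends of the path at B3LYP-D3(BJ)/def2-SVP in the gas phase that comes to -32.1 kcal/mol. Beside it stands a reaction energy in electronic energy between the minima at the two ends of the path at ωB97M-V/def2-TZVP//B3LYP-D3(BJ)/def2-SVP in the gas phase that comes to -35.1 kcal/mol.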